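`C/[N:8]=[C:5](\C)[CH:4]([NH2:1])[CH2:7]C`

The reacting atoms at the saddle point form a ring of six: N1, H1, N8, C5, C7 and C4. Written out with labels, the step is `C/[N:8]=[C:5](\C)[CH:4]([NH2:1])[CH2:7]C>>[H]/[N:1]=[CH:4]/[C:5](C)([NH:8]C)[CH2:7]C`. Reading the reactant `C[CH2:7][CH:4]([NH2:1])/[C:5](C)=[N:8]/C`: C4 carries the amino group N1 and the ethyl group that starts at C7, and its neighbour C5 is the imine carbon, doubly bonded to N8.

Going round the ring, H1 is handed across from one nitrogen to the other, and the ethyl group moves from one carbon to its neighbour. N1-H1 breaks. N8-H1 forms. C4-C7 breaks. C7-C5 forms. C4-N1 rises to a double bond. C5-N8 drops to a single bond. The product `[H]/[N:1]=[CH:4]/[C:5](C)([CH2:7]C)[NH:8]C` has the imine at the C4 end and a methylamino group on C5, which now holds four substituents other than hydrogen.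

Note to self on how the numbers were made: the saddle point and the minima on both sides were optimised at B3LYP-D3(BJ)/def2-SVP, and the other two levels are single points on those structures. For bookkeeping, energies are given in electronic energy at B3LYP-D3(BJ)/def2-SVP in the gas phase, unless something else is named, and a barrier is counted from the minimum at the reactant end of the path.

Open questions. How high is the barrier for swapping a hydrogen and an ethyl group in the same step? By how much does that number differ when the energy is taken at another level? What does the reaction energy come to at each level?

The shifts come ahead of the barriers. As computed, in electronic energy in the gas phase, the change from B3LYP-D3(BJ)/def2-SVP to M06-2X/def2-TZVP//B3LYP-D3(BJ)/def2-SVP raises the barrier, counted from the minimum at the reactant end of the path, by 4.1 kcal/mol. For the third level, in electronic energy in the gas phase, the change from B3LYP-D3(BJ)/def2-SVP to ωB97M-V/def2-TZVP//B3LYP-D3(BJ)/def2-SVP raises the barrier, counted from the minimum at the reactant end of the path, by 4.7 kcal/mol.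

Now the barriers themselves, same order of levels: with the saddle point and the minima on both sides kept as optimised at B3LYP-D3(BJ)/def2-SVP, the barrier in electronic energy above the minimum at the reactant end of the path in the gas phase comes to 54.7 kcal/mol at B3LYP-D3(BJ)/def2-SVP, 58.7 kcal/mol at M06-2X/def2-TZVP and 59.4 kcal/mol at ωB97M-V/def2-TZVP.

Reaction energies, kept apart. The geometry's own level gives a reaction energy of 3.9 kcal/mol in electronic energy between the minima at the two ends of the path at B3LYP-D3(BJ)/def2-SVP in the gas phase. Next comes a reaction energy of 3.7 kcal/mol in electronic energy between the minima at the two ends of the path at M06-2X/def2-TZVP//B3LYP-D3(BJ)/def2-SVP in the gas phase. The third entry is a reaction energy of 3.6 kcal/mol in electronic energy between the minima at the two ends of the path at ωB97M-V/def2-TZVP//B3LYP-D3(BJ)/def2-SVP in the gas phase.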